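`N#C[C:1]1=[CH:9][CH:5]=[CH:6]CC1.N#C[C:3]#[C:4]C#N>>N#C[C@@:1]12CC[C@@H:6]([CH:5]=[CH:9]1)[C:4](C#N)=[C:3]2C#N`

`Cl[C:1]1=[CH:9][CH:5]=[CH:6]CC1.N#C[C:3]#[C:4]C#N>>N#C[C:3]1=[C:4](C#N)[C@@H:6]2CC[C@@:1]1(Cl)[CH:9]=[CH:5]2`

As drawn, from left to right, either reaction is a Diels-Alder reaction with an alkyne as the dienophile.

The dienophile is the same in the cyano member and the chloro member: an alkyne whose triple bond joins C3 and C4, with a cyano group on each of these two carbons. The diene in both is a six-membered ring with double bonds at C1-C9 and C5-C6, connected through the single bond C9-C5; two methylene carbons complete the ring between C6 and C1. Two bonds form, C1-C3 and C6-C4, and no bond breaks. C1-C9 drops to a single bond, C5-C6 drops to a single bond, C9-C5 rises to a double bond, and the triple bond C3-C4 becomes a double bond. The one group that is changed stands directly on C1, an end of the diene and an atom that gains a new bond: it is a cyano group in the cyano member and a chlorine atom in the chloro member. Each product is a bicyclic diene with bridgeheads at C1 and C6, joined by three bridges of two carbons each: C9 and C5, now double-bonded; C3 and C4, double-bonded and still bearing their cyano groups; and the two methylene carbons. The changed group remains on the bridgehead C1, and C6 carries a hydrogen.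

No structure is optimised anew for the other kind of energy: geometries and harmonic frequencies are those of B3LYP-D3(BJ)/def2-SVP; the two barriers have the same kind of zero: the separated molecules; no lower barrier is named where the two lie within 1.0 kcal/mol; all barriers here come from one level, B3LYP-D3(BJ)/def2-SVP, in the gas phase; the zero-point-corrected energy is the electronic energy plus the zero-point energy of the harmonic vibrations.

In electronic energy the barrier is 14.3 kcal/mol for the cyano member and 9.7 kcal/mol for the chloro member; the chloro member's is the lower by 4.6 kcal/mol.

In the zero-point-corrected energy the calculation gives 15.1 kcal/mol for the cyano member and 10.7 kcal/mol for the chloro member: the two lie 4.4 kcal/mol apart, and the chloro member has the lower barrier.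

Going from electronic energy to the zero-point-corrected energy, the barrier of the cyano member moves by +0.8 kcal/mol, that of the chloro member by +1.0 kcal/mol: the gap (the chloro member's barrier less the cyano member's) goes from -4.6 kcal/mol to -4.4 kcal/mol and so moves by 0.2 kcal/mol.

With 97 pairs of 133 reactions of this class counted, the median size of a barrier's move is 1.1 kcal/mol, that of a gap's move 0.1 kcal/mol; 0.3 kcal/mol or less is the move of eight gaps in ten; of the 62 pairs whose gap is called in electronic energy, the order in the zero-point-corrected energy is the same in 61, the reverse in none and too close to call in 1; the count takes in this pair too.

If a further pair of this class is in question, the estimate of the gap in the zero-point-corrected energy is the gap in electronic energy, to within 0.3 kcal/mol in eight cases of ten; the barriers themselves move at least twice as far: 1.1 kcal/mol in the median against 0.1 kcal/mol; none of these numbers says how accurate the harmonic treatment is.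

For this pair the gap's move is 0.2 kcal/mol: within the 0.3 kcal/mol that covers eight cases of ten; and the order stands: the lower barrier is the chloro member's in electronic energy and in the zero-point-corrected energy.

How often such an estimate holds was counted on some computed cases of the class; for further cases it may hold less often.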